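Structures first: `c1ccc2[C@@H](NC[C:2]#[CH:5])CCc2c1OCCOc1cc(NC(=O)C)ccc1.[N+:3](=[N:4]Cc1ccc(F)cc1)=[N-:6]>>c1(F)ccc(cc1)C[n:4]1[n:3][n:6][cH:5][c:2]1CN[C@@H]1c2cccc(c2CC1)OCCOc1cccc(NC(C)=O)c1`. Reading the drawing: in the substrate C2 and C5 are the alkyne carbons. C5 carries the terminal hydrogen, and C2 carries the methylene group on the secondary amine. In the fluorobenzyl azide N4 bears the benzyl group, N3 is the central nitrogen and N6 is the terminal one. C5-N6 and C2-N4 are new bonds in the product, where C2, C5, N6, N3 and N4 make up the triazole ring. The amide, the ether chain and the fused ring system carry none of the reacting atoms.

The drawing shows a cycloaddition of an azide to a terminal alkyne that gives the 1,5-triazole.

Now the forecast. The forecaster was given the drawings, the bonds that change, the method and the questions, but no number. The forecaster judged that neither partner was strongly activated. The forecaster reasoned that the alkyne carried only an aminomethyl group and that the remote fluorine would have little electronic effect. It expected a barrier typical of unactivated azide and alkyne pairs, mostly the cost of bending the two partners. The forecaster argued that contact between the flexible partners would be partly lost at the transition state, and that this would raise the barrier slightly. It also expected a small cost from placing the two substituents next to each other.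

The forecaster expected the forming bonds to be long at the transition state. The forecaster reasoned that N6 was the less hindered end of the dipole, that it carried more of the reactive density (a mistake, as the more electron-rich end of an azide is the substituted nitrogen, here N4) and that C5 bore only hydrogen. C5-N6 should therefore be the more advanced bond. The forecaster thought that C2-N4 would be the longer bond, since it would join two substituted atoms, with N4 as the less advanced end of the dipole.

On to the calculation. A neural network potential named OrbMol v2 produced the coordinates and energies. The potential imitates ωB97M-V with def2-TZVPD. Energies and geometries both carry a correction from a small network taught on related steps at the potential's target DFT level. For the energies, counting starts at the complex of the two partners, with gas-phase electronic energy.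

The climb comes out as a 23.7 kcal/mol barrier. The blind forecast of 23.0 kcal/mol for the barrier lies 0.7 kcal/mol under the calculated value. The step as a whole has a -69.5 kcal/mol reaction energy from start to end of the path. The barrier starts from one arrangement and conformer of the partners, and a lower one is not ruled out.

Next, the bonds. Charges and Wiberg bond orders come from GFN2-xTB. On how far the forming bonds have come, the calculation returns a bond order of 0.32 for C5-N6 in the transition state and a bond order of 0.22 for C2-N4. The alkyne and azide bonds carry a bond order of 2.57 for C5-C2, a bond order of 1.48 for N4-N3 and a bond order of 2.01 for N3-N6. As for charge, the substrate has given up electron density at the transition state, and the fluorobenzyl azide has taken up electron density at the transition state.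

For scale, the optimised structures have a C5-N6 length of 1.36 Å in the path's last minimum, with C2-N4 of length 1.36 Å at the product end. The saddle point itself shows C5-N6 at 2.05 Å in the transition state. The guess of 2.02 Å for C5-N6 is 0.03 Å shorter than the calculated value. The other forming bond stands as C2-N4 at 2.23 Å at the transition state. The forecast of 2.25 Å for C2-N4 is 0.02 Å longer than the calculated value.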